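Bonds to account for, read off `C/[N:6]=[N+:5](\C)[N-:7]C(=O)C(F)(F)F.COC(=O)O[CH:9]=[CH2:8]>>COC(=O)O[C@@H:9]1[N:7](C(=O)C(F)(F)F)[N:5](C)[N:6](C)[CH2:8]1`: N6-C8 and N7-C9 are the two new ones, N6-N5 drops to a single bond, C8-C9 drops to a single bond, and N5-N7 is drawn as a single bond on both sides. Nothing is cut outright: every atom keeps the neighbours it came in with.

As drawn, from left to right, this step is a 1,3-dipolar cycloaddition of an azimine to an alkene.

Now the partners, atom by atom. The azimine is `C/[N:6]=[N+:5](\C)[N-:7]C(=O)C(F)(F)F`, a chain of three nitrogens. N6, at one end, carries a methyl group and is double-bonded to N5. N5, the central nitrogen, carries a second methyl group and the formal plus charge. N7, at the other end, carries the formal minus charge and a trifluoroacetyl group: the carbonyl carbon of that group is bonded straight to N7, and the three fluorines stand on the next carbon along.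

The alkene is `COC(=O)O[CH:9]=[CH2:8]`, vinyl methyl carbonate. C8 is its bare methylene end, with two hydrogens and no other substituent. C9 carries one hydrogen and an oxygen of the carbonate group, so one of the two reacting carbons has an oxygen directly on it. Beyond that oxygen come the carbonate carbonyl carbon and the methoxy group.

The product is `COC(=O)O[C@@H:9]1[N:7](C(=O)C(F)(F)F)[N:5](C)[N:6](C)[CH2:8]1`. Going round its ring: C8, N6, N5, N7, C9, and back to C8, five atoms in all. The formal charges are gone, and the drawing is neutral at every atom. Each nitrogen still has its substituent: methyl on N6, methyl on N5, trifluoroacetyl on N7. So the methyl-bearing end of the azimine ends up on the methylene carbon, and the acylated end on the carbon with the carbonate oxygen. C9 is now a stereocentre, carrying hydrogen, the carbonate oxygen, N7 and C8.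

The transition state of this step is exo, and at the saddle point the reacting atoms form a ring of five atoms. How far have N6-C8 and N7-C9 come at that point, and where does this step stand among the others of its class?

How far a bond has come means the share that it has made of its change in Wiberg bond order between the path's two ends; energies are electronic, at B3LYP-D3(BJ)/def2-SVP, in the gas phase, counted from the complex of the two partners. This step's barrier is 13.4 kcal/mol and its reaction energy -31.5 kcal/mol. The saddle point in numbers: N6-C8 2.05 Å (bond order 0.43) and N7-C9 2.30 Å (bond order 0.27). On the mean the two forming bonds have come 36% of their way at the saddle point; the 45 steps of its class computed alike show a median of 39%, eight of ten between 35% and 41%: this step lies at the lower edge of that span, within a point of its end. These steps split at their median reaction energy, -26.9 kcal/mol: the more downhill half has its saddle points at a median of 38%, the other half at 40%: in this class the bonds have come less far at the saddle points of the more downhill steps; this step is of the more downhill half. Beside two other classes computed alike, from the most downhill on, each with its median reaction energy and the median of how far the bonds have come at its saddle points: a 1,3-dipolar cycloaddition of an azomethine imine to an alkene, 120 steps: -37.5 kcal/mol, 31%; this step's class, 45 steps: -26.9 kcal/mol, 39%; a retro-Diels-Alder loss of an alkyne from a 7-oxanorbornadiene to a furan, 90 steps: +11.2 kcal/mol, 60%. In this step's class the bonds have come within 4 points of the class's median in eight of ten or more of the steps: so much to allow for on a next step of the class; less far the more downhill that next step is.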